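`[CH:4]#[N+:6][O-:8].O=C[C:5](Cl)=[CH2:7]`

Five atoms, C4, N6, O8, C5 and C7, make up the ring at the saddle point in which the bonds of this step change, and the reaction as drawn is `[CH:4]#[N+:6][O-:8].O=C[C:5](Cl)=[CH2:7]>>O=C[C@@:5]1(Cl)[O:8][N:6]=[CH:4][CH2:7]1`. As drawn, from left to right, this step is a 1,3-dipolar cycloaddition of a nitrile oxide to an alkene.

The nitrile oxide `[CH:4]#[N+:6][O-:8]` supplies three of these atoms as a chain. Its carbon, C4, carries one hydrogen and is joined to N6 by a triple bond. N6 carries a formal positive charge and is singly bonded to O8, which carries a formal negative charge. The molecule has no other heavy atom. The alkene `[CH2:7]=[C:5](Cl)C=O` supplies the other two atoms. C7 is a methylene end with two hydrogens and no further substituent. C5, at the other end of the double bond, carries the remaining groups of this molecule: a chlorine atom and a formyl group. Neither the carbon-chlorine bond nor the carbon-oxygen double bond of the formyl group is altered between the two sides of the reaction as drawn.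

Two bonds form, and they join the ends of the chain to the ends of the double bond in one particular way. C4-C7 is a new bond between the nitrile oxide carbon and the methylene end, and O8-C5 is a new bond between the oxygen and the carbon bearing chlorine and formyl. The opposite pairing of the ends is not what is drawn here. In the same step C4-N6 drops to a double bond and C7-C5 drops to a single bond.

The product `O=C[C@:5]1(Cl)[CH2:7][CH:4]=[N:6][O:8]1` holds a new ring of five atoms, with no formal charge left on N6 or O8. C4 keeps its hydrogen, C7 is now a ring methylene, and C5 is a stereocentre carrying chlorine, formyl, O8 and C7; the structure as drawn shows one of its two configurations.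

Both barriers count from the separated molecules, at B3LYP-D3(BJ)/def2-SVP in the gas phase, with geometries and harmonic frequencies of that level; in this class two molecules meet at the saddle point. Vibrations keep half a quantum each even at absolute zero: the zero-point energy; its change on the way to the saddle point goes into the barrier. A correction of +1.5 kcal/mol leads from 5.9 kcal/mol in electronic energy to 7.4 kcal/mol with zero-point energy. 1,460 reactions of the class are counted: their median correction is +0.8 kcal/mol, and four of five run from +0.2 kcal/mol to +1.2 kcal/mol. What to try on a further reaction of the class: add 0.8 kcal/mol, allow a margin of 0.6 kcal/mol; at least four cases in five stayed inside that. 5.9 kcal/mol plus 0.8 kcal/mol makes 6.7 kcal/mol; computed: 7.4 kcal/mol; the gap, 0.7 kcal/mol, lies outside the margin.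

How often such an estimate holds was counted on some computed cases of the class; for further cases it may hold less often.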